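`COC(=O)CC[C:6](=[O:7])[CH2:2][SiH3:1]>>COC(=O)CC[C:6]([O:7][SiH3:1])=[CH2:2]`

`c1ccc(C[C:6](=[O:7])[CH2:2][SiH3:1])nc1>>c1ccc(C[C:6]([O:7][SiH3:1])=[CH2:2])nc1`

Each of the two reactions drawn here, read from left to right, is a 1,3-shift of a silyl group from carbon to oxygen.

Both reactions share one reacting core. In each reactant C6 is a ketone carbon, doubly bonded to O7, and it is also bonded to the methylene carbon C2, which carries the silyl group through the silicon atom Si1. In the (methoxycarbonyl)methyl member and the 2-pyridyl member alike, the new bond Si1-O7 forms and Si1-C2 breaks. C2-C6 rises to a double bond, and C6-O7 drops to a single bond. The third substituent on C6 is an unlabelled methylene carbon, present in both reactants. The one changed group stands on that methylene, and its first atom lies two bonds from C6. In the (methoxycarbonyl)methyl member this group is a second methylene bearing a methyl ester. In the 2-pyridyl member it is a pyridine ring, six-membered with one nitrogen atom, attached through the ring carbon next to that nitrogen. No bond of the changed group forms or breaks. Each product is a silyl enol ether, with C2 as a terminal methylene and the silyl group on O7.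

Which barrier is the lower is said only for gaps over 1.0 kcal/mol; the numbers compared are electronic energies at B3LYP-D3(BJ)/def2-SVP; both media use one set of geometries, optimised in the gas phase; for either member a barrier is the height above the reactant at its lowest located minimum.

The barriers in the gas phase are 32.2 kcal/mol for the (methoxycarbonyl)methyl member and 33.7 kcal/mol for the 2-pyridyl member: the two lie 1.5 kcal/mol apart, and the (methoxycarbonyl)methyl member has the lower barrier.

In a conductor-like polarizable continuum model of acetonitrile the barrier is 32.0 kcal/mol for the (methoxycarbonyl)methyl member and 34.2 kcal/mol for the 2-pyridyl member: the two lie 2.2 kcal/mol apart, and the (methoxycarbonyl)methyl member has the lower barrier.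

Going from the gas phase to the conductor-like model of acetonitrile, the barrier of the (methoxycarbonyl)methyl member moves by -0.2 kcal/mol, that of the 2-pyridyl member by +0.5 kcal/mol; the gap, the 2-pyridyl member's barrier less the (methoxycarbonyl)methyl member's, goes from +1.5 kcal/mol to +2.2 kcal/mol: a move of 0.7 kcal/mol.

For the 196 pairs counted in this class, which 185 reactions make up, barriers move by 0.8 kcal/mol in the median, gaps by 0.5 kcal/mol, each taken without its sign; in eight of ten pairs the gap moves by 0.9 kcal/mol at most; the order that is called in the gas phase, in 127 pairs, stands in the conductor-like model of acetonitrile in 114, is turned round in none and is too close to call in 13; the count takes in this pair too.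

For a further pair of this class, take the gap in the gas phase as the estimate of the gap in the conductor-like model of acetonitrile, usually to within 0.9 kcal/mol; a barrier by itself moves by 0.8 kcal/mol in the median, more than a gap (0.5 kcal/mol) but less than twice as far; these numbers are on the change of medium alone, not on how true the continuum model is.

Here the gap moves by 0.7 kcal/mol, which is within the allowance of 0.9 kcal/mol; the order of the two holds, with the (methoxycarbonyl)methyl member the lower in the gas phase as in the conductor-like model of acetonitrile.

How often such an estimate holds was counted on some computed cases of the class; for further cases it may hold less often.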